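I start from the drawings. In `N[C:9](O)=[O:3]` the carbon C9 carries an amino group, a hydroxyl group and the doubly bonded oxygen O3. In `N=[C:7]=[O:8]` the carbon C7 sits between an imino nitrogen and the oxygen O8, with a double bond to each. The product is `N=[C:7]1[O:8][C:9](N)(O)[O:3]1`. I go through what has to happen. C9-O8 forms. O3-C7 forms. C9-O3 drops to a single bond. C7-O8 drops to a single bond. The imino nitrogen stays doubly bonded to C7, and the amino and hydroxyl groups stay on C9. At the saddle point the reacting atoms C9, O3, C7 and O8 form a ring of four atoms.

The geometries were optimised at B3LYP-D3(BJ)/def2-SVP. The other levels are single points on those geometries. Two questions are open. How high is the barrier? How does that number differ from level to level?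

I fix the convention now: what follows is electronic energy at B3LYP-D3(BJ)/def2-SVP in the gas phase wherever nothing else is named, with each barrier counted from the separated molecules.

I take the shifts before the barriers, one level after another. Here is what the calculation finds: set against B3LYP-D3(BJ)/def2-SVP, M06-2X/def2-TZVP//B3LYP-D3(BJ)/def2-SVP raises the barrier, counted from the separated molecules, by 1.9 kcal/mol, both in electronic energy in the gas phase. Next level: set against B3LYP-D3(BJ)/def2-SVP, ωB97M-V/def2-TZVP//B3LYP-D3(BJ)/def2-SVP moves the barrier, counted from the separated molecules, by 0.5 kcal/mol, which counts as about the same, both in electronic energy in the gas phase.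

Now the barriers themselves, in the same order of levels. The geometry's own level gives a 38.5 kcal/mol barrier in electronic energy above the separated molecules at B3LYP-D3(BJ)/def2-SVP in the gas phase. The next single point yields a 40.4 kcal/mol barrier in electronic energy above the separated molecules at M06-2X/def2-TZVP//B3LYP-D3(BJ)/def2-SVP in the gas phase. The remaining single point comes out as a 39.0 kcal/mol barrier in electronic energy above the separated molecules at ωB97M-V/def2-TZVP//B3LYP-D3(BJ)/def2-SVP in the gas phase.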